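`COc1cccc(/[CH:7]=[S+:5]/[O-:8])c1.C[C:1]#[C:3]Br`

C7 of `COc1cccc(/[CH:7]=[S+:5]/[O-:8])c1` carries one hydrogen and a phenyl ring with a methoxy group, and it is double-bonded to S5, which bears O8. S5 has a formal positive charge and O8 a formal negative one. In `C[C:1]#[C:3]Br`, C3-C1 is a triple bond, with a methyl group on C1 and a bromine on C3. As drawn, the two molecules combine like this: `COc1cccc(/[CH:7]=[S+:5]/[O-:8])c1.C[C:1]#[C:3]Br>>COc1cccc([C@@H:7]2[S:5][O:8][C:1](C)=[C:3]2Br)c1`.

Which bonds change? C7-C3 forms and O8-C1 forms, and the atoms C7, S5, O8, C1 and C3 close a ring of five atoms. C7-S5 drops to a single bond, and C3-C1 is drawn double in the product. As drawn, from left to right, this step is a 1,3-dipolar cycloaddition of a sulfine (a thiocarbonyl oxide) to an alkyne.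

How high should the climb be? The forecaster reasoned that an alkyne has a less polarizable pi system than an alkene and that its distortion is costlier. It thought the sulfine a fairly stabilized dipole. The forecaster concluded that the barrier should be moderate rather than low.

And how much energy should the step release? The forecaster reasoned that one alkyne pi bond and the carbon-sulfur pi bond become two sigma bonds, which should be strongly favorable. It expected the weak sulfur-oxygen single bond and the closed ring to temper that gain. The forecaster judged the step clearly exothermic.

What, then, does the calculation say about the climb? The level is ωB97M-V/def2-TZVP//B3LYP-D3(BJ)/def2-SVP in the gas phase and the energies are given in electronic energy, unless something else is named; a barrier is counted from the separated molecules. For the saddle point it finds a 17.9 kcal/mol barrier in electronic energy above the separated molecules at ωB97M-V/def2-TZVP//B3LYP-D3(BJ)/def2-SVP in the gas phase. The blind forecast of 22.0 kcal/mol for the barrier in electronic energy above the separated molecules at ωB97M-V/def2-TZVP//B3LYP-D3(BJ)/def2-SVP in the gas phase came out 4.1 kcal/mol too high.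

Is there a second place to start the count? The two partners also form a complex at the reactant end of the path, and this minimum carries a 23.7 kcal/mol barrier in electronic energy above the complex of the two partners at ωB97M-V/def2-TZVP//B3LYP-D3(BJ)/def2-SVP in the gas phase. Counted from the complex of the two partners the barrier in electronic energy at B3LYP-D3(BJ)/def2-SVP in the gas phase is 9.0 kcal/mol higher than counted from the separated molecules. Keep basis-set superposition in mind: with a double-zeta basis, partners that sit close use each other's basis functions, so the complex and the saddle point both come out a few kcal/mol too low relative to the separated molecules.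

What happens when the level alone is changed? Keeping the structures of the saddle point and of the minima on both sides as B3LYP-D3(BJ)/def2-SVP gave them, the barrier in electronic energy above the separated molecules in the gas phase is 8.4 kcal/mol at B3LYP-D3(BJ)/def2-SVP, 17.8 kcal/mol at B3LYP/6-31G(d), 8.1 kcal/mol at B3LYP-D3(BJ)/6-31G(d), 15.3 kcal/mol at PBE0-D3(BJ)/def2-TZVP and 17.9 kcal/mol at ωB97M-V/def2-TZVP. Each of these values can also be set beside the level that supplied the geometries. Set against B3LYP-D3(BJ)/def2-SVP, B3LYP/6-31G(d)//B3LYP-D3(BJ)/def2-SVP raises the barrier, counted from the separated molecules, by 9.4 kcal/mol, both in electronic energy in the gas phase. In the same comparison, set against B3LYP-D3(BJ)/def2-SVP, PBE0-D3(BJ)/def2-TZVP//B3LYP-D3(BJ)/def2-SVP raises the barrier, counted from the separated molecules, by 6.9 kcal/mol, both in electronic energy in the gas phase. Against that same reference, set against B3LYP-D3(BJ)/def2-SVP, B3LYP-D3(BJ)/6-31G(d)//B3LYP-D3(BJ)/def2-SVP moves the barrier, counted from the separated molecules, by 0.3 kcal/mol, which counts as about the same, both in electronic energy in the gas phase.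

Where does the step lead? The path has a reaction energy of -52.2 kcal/mol in electronic energy between the minima at the two ends of the path at ωB97M-V/def2-TZVP//B3LYP-D3(BJ)/def2-SVP in the gas phase. The same path has a reaction energy of -57.9 kcal/mol in electronic energy between the minima at the two ends of the path at B3LYP-D3(BJ)/def2-SVP in the gas phase. The step has a reaction energy of -58.1 kcal/mol in electronic energy between the separate, relaxed molecules of the two sides at ωB97M-V/def2-TZVP//B3LYP-D3(BJ)/def2-SVP in the gas phase. The blind forecast of -30.0 kcal/mol for the reaction energy in electronic energy between the separate, relaxed molecules of the two sides at ωB97M-V/def2-TZVP//B3LYP-D3(BJ)/def2-SVP in the gas phase came out 28.1 kcal/mol too high.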